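`C/[CH:2]=[CH:7]/[CH-:9][N+:3]#[C:1]c1ccoc1`

The case can be opened from the drawing alone. The reactant is a chain of five atoms, C2, C7, C9, N3 and C1, with one substituent at each terminus. C2 carries a methyl group and is joined by a double bond to C7. C7 is joined to C9, which bears the formal negative charge. C9 is joined to N3, which bears the formal positive charge, and N3 is joined by a triple bond to C1. C1 carries a furan ring, attached through a ring carbon with no bond to the oxygen. C7 and C9 each carry one hydrogen and no other group. The two termini, C1 with its furan ring and C2 with its methyl group, are the atoms that meet.

The whole change is drawn as `C/[CH:2]=[CH:7]/[CH-:9][N+:3]#[C:1]c1ccoc1>>C[C@H:2]1[CH:7]=[CH:9][N:3]=[C:1]1c1ccoc1`. The step drawn here, read from left to right, is a 1,5-electrocyclisation of a C-vinyl nitrile ylide.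

The product as drawn holds a five-membered ring with one nitrogen atom in it, and the furan ring stays in place as a substituent. C1-C2 is the new bond. In the drawing, C7-C2 drops to a single bond, C1-N3 drops to a double bond and C9-C7 rises to a double bond, while C9-N3 is drawn as a single bond on both sides. C2 becomes a stereocentre, bearing the methyl group and one hydrogen, and both formal charges are gone.

The drawing leaves the energies open, and the calculation supplies them. For what comes next, unless something else is named, an energy here is an electronic energy at B3LYP-D3(BJ)/def2-SVP in the gas phase and a barrier is counted from the minimum at the reactant end of the path. Throughout, bond orders are Wiberg bond orders in the IAO basis.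

The bond to look at along the path is C1-C2, the one that closes the ring. Once 1% of the stretch of the path in which the bonds change lies behind, the electronic energy at B3LYP-D3(BJ)/def2-SVP in the gas phase has come to 8.2 kcal/mol above the minimum at the reactant end of the path; C1-C2 measures 2.81 Å (bond order 0.13).

Where does the transition state lie? The transition state is reached at 37% of the stretch of the path in which the bonds change.

How high does it stand? The climb comes out as an 11.8 kcal/mol barrier at B3LYP-D3(BJ)/def2-SVP in the gas phase, in electronic energy, above the minimum at the reactant end of the path, and next to it stands an 8.9 kcal/mol barrier at ωB97M-V/def2-TZVP//B3LYP-D3(BJ)/def2-SVP in the gas phase, in electronic energy, above the minimum at the reactant end of the path.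

How far has the bond change come at that saddle point? Judged by how far the bond change has come at the transition state, 26% (under 40% early, over 60% late), the transition state is early; the per cent of the stretch says where it lies on the way, which is another measure. The path has a single stage.

At which point of the stretch does C1-C2 stand midway in its change? C1-C2 is half changed at 55% of the stretch of the path in which the bonds change.

C1 and C2 remain the atoms to follow. Once 77% of the stretch of the path in which the bonds change lies behind, the electronic energy at B3LYP-D3(BJ)/def2-SVP in the gas phase has come to 2.2 kcal/mol below the minimum at the reactant end of the path; C1-C2 measures 1.89 Å (bond order 0.79). At 77% of that stretch the path is not yet at its end: the energy there lies 36.7 kcal/mol above the minimum at the product end of the path. The calculation gives a reaction energy of -38.9 kcal/mol at B3LYP-D3(BJ)/def2-SVP in the gas phase, in electronic energy, between the minima at the two ends of the path. B3LYP-D3(BJ)/def2-SVP puts this step's reaction energy too high: on the same geometries ωB97M-V/def2-TZVP gives -47.9 kcal/mol.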